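Reading the groups off the drawing: `FC(F)[C:3]#[N+:4][S-:5].CC[CH:9]=[C:1](C)C>>CC[C@@H:9]1[C:3](C(F)F)=[N:4][S:5][C:1]1(C)C`. The step drawn here, read from left to right, is a 1,3-dipolar cycloaddition of a nitrile sulfide to an alkene. The nitrile sulfide is a three-atom chain of C3, N4 and S5, and its one substituent is a difluoromethyl group on C3. C3 and N4 are joined by a triple bond. N4 carries a formal plus charge, and S5, the end of the chain, carries a formal minus charge and is bonded to N4 alone. On the alkene, the reacting atoms are the two carbons of the double bond, C9 and C1. C9 bears an ethyl group and one hydrogen. C1 bears two methyl groups and no hydrogen, so the two ends of the double bond differ as drawn. The drawing pairs the ends of the chain with these carbons in one specific way: carbon goes to the ethyl-bearing end, and sulfur goes to the dimethyl end. The C3-C9 bond forms, and the S5-C1 bond forms. C3-N4 drops to a double bond, and C9-C1 drops to a single bond. Both molecules stay whole as drawn, and all their atoms end up in one molecule. The product is neutral at every atom and holds a new five-membered ring, closed through sulfur and nitrogen on one side and the two former alkene carbons on the other. In that ring, C3 bears the difluoromethyl group and a double bond to N4, C9 is a stereocentre with its ethyl group and hydrogen, and C1 bears its two methyl groups and S5. On geometries from B3LYP-D3(BJ)/def2-SVP throughout: electronic energies in the gas phase, with barriers from the complex of the two partners. The two molecules first bind to a complex that lies 2.0 kcal/mol below them at B3LYP/def2-SVP; from the separated molecules the saddle point stands at 10.5 kcal/mol: the barriers here count from the complex, where the climb starts. The depth of the complex is no sharp number here: in a double-zeta basis close partners borrow each other's basis functions, and that lowers both the complex and the transition state by a few kcal/mol against the separated molecules. 12.5 kcal/mol at B3LYP/def2-SVP, 8.9 kcal/mol at B3LYP-D3(BJ)/def2-SVP: this step's barrier moves by -3.6 kcal/mol between the two. Of its class 667 steps are computed alike: for them that move has a median of -2.7 kcal/mol, and eight of ten lie between -3.8 kcal/mol and -1.2 kcal/mol: this step lies inside that span. A next step of this class computed alike: its barrier at B3LYP/def2-SVP plus the class's median, give or take 1.5 kcal/mol, is what to expect at B3LYP-D3(BJ)/def2-SVP: it held in eight of ten or more of these steps. On this step itself 12.5 kcal/mol with the median added gives 9.8 kcal/mol, 0.9 kcal/mol from the 8.9 kcal/mol at B3LYP-D3(BJ)/def2-SVP: within that allowance; with nothing added the two barriers lie 3.6 kcal/mol apart; this step is itself among the 667 steps counted.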